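Let us put the whole step on the board: `C/[N+:7]([O-:4])=[CH:2]/c1cccs1.N#C/[CH:1]=[CH:3]/C#N>>C[N:7]1[O:4][C@H:3](C#N)[C@@H:1](C#N)[C@@H:2]1c1cccs1`. On the left, N7 carries a methyl group and the positive charge, O4 sits on N7 with the negative charge, and C2, double-bonded to N7, bears a thiophene ring and one hydrogen. In the partner, C1 and C3 share a double bond, and each of them bears a cyano group and one hydrogen. On the right, two new bonds, C2-C1 and O4-C3, close a ring through N7. C2-N7 drops to a single bond, and C1-C3 drops to a single bond.

The step drawn here, read from left to right, is a 1,3-dipolar cycloaddition of a nitrone to an alkene.

So we have one saddle point between these two ends. How high is it? And when we say "the barrier", which number do we mean, once the kind of energy, the level of theory and the medium can each change?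

We need a convention before we quote anything: what follows is electronic energy at ωB97M-V/def2-TZVP on geometries from B3LYP-D3(BJ)/def2-SVP in the gas phase, with each barrier counted from the complex of the two partners, wherever nothing else is named. On that footing the calculation gives a 19.6 kcal/mol barrier above the complex of the two partners, in electronic energy at ωB97M-V/def2-TZVP//B3LYP-D3(BJ)/def2-SVP in the gas phase.

Now we walk through the kinds of energy, one at a time. With the vibrations' zero point in the count, we write a 20.0 kcal/mol barrier above the complex of the two partners, in electronic energy with zero-point energy at ωB97M-V/def2-TZVP//B3LYP-D3(BJ)/def2-SVP in the gas phase.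

Enthalpy is the next entry on the board, with an 18.8 kcal/mol barrier above the complex of the two partners, in enthalpy at ωB97M-V/def2-TZVP//B3LYP-D3(BJ)/def2-SVP in the gas phase.

Free energy comes next, and here we find a 23.1 kcal/mol barrier above the complex of the two partners, in free energy (harmonic, 1 atm) at ωB97M-V/def2-TZVP//B3LYP-D3(BJ)/def2-SVP in the gas phase.

The treatment of low modes after Grimme gives each vibration an entropy between that of a harmonic oscillator and that of a free rotor, nearer the rotor the softer the vibration, while zero-point energy and enthalpy stay harmonic. Treated this way, the step has a 21.8 kcal/mol barrier above the complex of the two partners, in free energy (low modes after Grimme, 1 atm) at ωB97M-V/def2-TZVP//B3LYP-D3(BJ)/def2-SVP in the gas phase.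

What about the standard state? The harmonic treatment now gives a 23.1 kcal/mol barrier above the complex of the two partners, in free energy (harmonic, 1 M) at ωB97M-V/def2-TZVP//B3LYP-D3(BJ)/def2-SVP in the gas phase.

Next we hold the structures still and let other levels of theory look at them. Keeping the structures of the saddle point and of the minima on both sides as B3LYP-D3(BJ)/def2-SVP gave them, the barrier in electronic energy above the complex of the two partners in the gas phase is 20.8 kcal/mol at B3LYP-D3(BJ)/def2-SVP, 23.1 kcal/mol at B3LYP/6-31G(d), 20.4 kcal/mol at M06-2X/def2-TZVP, 19.2 kcal/mol at PBE0-D3(BJ)/def2-TZVP and 19.6 kcal/mol at ωB97M-V/def2-TZVP.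

The medium is the remaining question. The barrier, counted from the complex of the two partners, falls by 2.0 kcal/mol on the way from the gas phase into the SMD (solvation model based on density) continuum model of acetonitrile, at B3LYP-D3(BJ)/def2-SVP, in electronic energy. For the other solvent, the barrier, counted from the complex of the two partners, moves by 0.1 kcal/mol on the way from the gas phase into the SMD (solvation model based on density) continuum model of toluene, at B3LYP-D3(BJ)/def2-SVP, in electronic energy: the two values count as about the same.

Where does the step lead? We write down a 0.5 kcal/mol reaction energy between the minima at the two ends of the path, in electronic energy at B3LYP-D3(BJ)/def2-SVP in the gas phase. The path ends with a -11.6 kcal/mol reaction energy between the minima at the two ends of the path, in electronic energy at ωB97M-V/def2-TZVP//B3LYP-D3(BJ)/def2-SVP in the gas phase.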